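How far along its path does the saddle point of this step lie, and where does that stand among steps of its kind?

Let us read the groups straight off the reaction as drawn: `C[O:8][C:6][CH2:2]c1ccccc1Cl>>C[O:8]/[CH:6]=[CH:2]/c1ccccc1Cl`. On the left, C6 is the carbene carbon. It has two bonded partners, the methoxy oxygen O8 and the carbon C2. C2 is a methylene carbon, and it carries H2, one further hydrogen and an aryl group. That aryl group is an ortho-chlorophenyl group: a benzene ring with a chlorine on the ring carbon next to the one that holds C2. So the methoxy group sits on the carbene carbon itself, and the chlorinated ring sits on the carbon next to it. Neither structure carries a formal charge.

The step drawn here, read from left to right, is a 1,2-shift of hydrogen in a singlet carbene.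

Now take the atoms one at a time, with a finger on the drawing. H2 starts on C2 and ends on C6. So the H2-C2 bond breaks and the H2-C6 bond forms: one bond to hydrogen is lost and one new bond to hydrogen appears, both at the same hydrogen. C2 and C6 are bonded on both sides of the arrow. Their bond is drawn single on the left, and on the right C2-C6 rises to a double bond. The product is an enol ether. In it, C6 holds O8, the former H2 and C2, while C2 holds the aryl group and its remaining hydrogen. Counting bonded partners, C6 goes from two to three and C2 goes from four to three. The methyl group on O8 and the chlorinated ring keep all their drawn bonds, and O8 stays on C6 through a bond drawn single on both sides.

That is all the drawing tells us. The calculation followed the path from the saddle point down to both ends, to the carbene on one side and the enol ether on the other. So the question becomes concrete: how far have H2-C6 and H2-C2 come at the saddle point, and how does this step stand beside others of its class?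

At B3LYP-D3(BJ)/def2-SVP in the gas phase: electronic energies, counted from the minimum at the reactant end of the path; a bond's progress is the share made of its change in Wiberg bond order between the path's two ends. The barrier comes to 19.4 kcal/mol, the reaction energy to -54.1 kcal/mol. At the saddle point H2-C6 measures 1.32 Å (bond order 0.45) and H2-C2 measures 1.33 Å (bond order 0.45). There the two forming and breaking bonds have come 49% of their way on the mean; in its class, 74 steps computed alike, the median is 48% and eight of ten lie between 38% and 52%: this step lies inside that span. Of these steps the half with a reaction energy of -53.6 kcal/mol or under has its saddle points at a median of 44%, the other half at 51%: in this class the bonds have come less far at the saddle points of the more downhill steps; this step is of the more downhill half. Three classes, computed alike and ordered by their median reaction energies, each with that median and, behind it, the median of how far the bonds have come at its saddle points: this step's own class, 74 steps: -53.6 kcal/mol, 48%; 32 steps of the kind a cycloreversion of a primary ozonide to a carbonyl oxide and a carbonyl compound: -10.1 kcal/mol, 54%; 382 steps of the kind a cheletropic loss of carbon monoxide from a cyclic ketone to a diene: +28.9 kcal/mol, 58%. On a next step of this step's class allow for 10 points to either side of the class's median: eight of ten or more of its steps lie within that; less far the more downhill that next step is.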